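Notes to self on the oxetane closure from `C=C(C)C` and `CC(N)=O`. Start with what sits where. In the alkene `C[C:6](C)=[CH2:9]`, C6 carries two methyl groups and C9 is a plain methylene end. In the amide `C[C:3](N)=[O:2]`, the carbonyl carbon C3 carries a methyl group and an amino group, and O2 is the carbonyl oxygen. The product `C[C@@:3]1(N)[O:2][C:6](C)(C)[CH2:9]1` is a ring of one oxygen and three carbons, with the amino group and one methyl group on one ring carbon next to the oxygen and the two methyl groups on the other.

Reading the bonds off the drawings: C3-C9 forms and O2-C6 forms. C6-C9 drops to a single bond, and C3-O2 drops to a single bond as well. So the oxygen ends up on the dimethyl carbon, and the methylene end goes to the carbonyl carbon. At the saddle point the reacting atoms form a ring of four atoms: C3, O2, C6 and C9.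

Bookkeeping before any energy: the level is B3LYP-D3(BJ)/def2-SVP in the gas phase and the energies are given in electronic energy, unless something else is named; a barrier is counted from the separated molecules. The saddle point and the minima on both sides were optimised there; every other level is a single point on those structures.

Questions I want answered for later. How high is the barrier for this step? And what does a change of level do to that number, with the structures kept as they are?

Shifts come in ahead of the barriers, and I start with the level whose name differs only by the missing correction term: in electronic energy in the gas phase, the change from B3LYP-D3(BJ)/def2-SVP to B3LYP/def2-SVP//B3LYP-D3(BJ)/def2-SVP raises the barrier, counted from the separated molecules, by 6.9 kcal/mol. Next level: in electronic energy in the gas phase, the change from B3LYP-D3(BJ)/def2-SVP to M06-2X/def2-TZVP//B3LYP-D3(BJ)/def2-SVP raises the barrier, counted from the separated molecules, by 3.9 kcal/mol. And the remaining one: in electronic energy in the gas phase, the change from B3LYP-D3(BJ)/def2-SVP to ωB97M-V/def2-TZVP//B3LYP-D3(BJ)/def2-SVP raises the barrier, counted from the separated molecules, by 2.4 kcal/mol.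

Now the barriers themselves, same order of levels. For the geometry's own level the calculation finds a barrier of 53.3 kcal/mol in electronic energy above the separated molecules at B3LYP-D3(BJ)/def2-SVP in the gas phase. The single point beside it has a barrier of 60.3 kcal/mol in electronic energy above the separated molecules at B3LYP/def2-SVP//B3LYP-D3(BJ)/def2-SVP in the gas phase. Then comes a barrier of 57.2 kcal/mol in electronic energy above the separated molecules at M06-2X/def2-TZVP//B3LYP-D3(BJ)/def2-SVP in the gas phase. The list closes with a barrier of 55.8 kcal/mol in electronic energy above the separated molecules at ωB97M-V/def2-TZVP//B3LYP-D3(BJ)/def2-SVP in the gas phase.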